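`F[B-:1](F)([CH2:9][CH:4]=[CH2:3])[N+:5](C1CCCC1)=[CH2:2]`

Start with the ring of six reacting atoms, and trace it with your finger: B1, C9, C4, C3, C2, N5, and back to B1. Here is the step as drawn: `F[B-:1](F)([CH2:9][CH:4]=[CH2:3])[N+:5](C1CCCC1)=[CH2:2]>>F[B:1](F)[N:5](C1CCCC1)[CH2:2][CH2:3][CH:4]=[CH2:9]`. As drawn, from left to right, this step is a transfer of the allyl group from boron to the imine carbon within the adduct of an allylborane with an imine, over a ring of six, giving an aminoborane.

What do you have on the left? One molecule, neutral overall, whose boron B1 carries a negative formal charge and whose nitrogen N5 carries a positive one. N5 is double-bonded to C2, a bare methylene end. The allyl group hangs on B1 through C9, with its double bond at C3-C4 and C3 as its terminal methylene. Beyond these, B1 bears two fluorine atoms and N5 a cyclopentyl ring.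

And on the right? One aminoborane with no formal charges, in which N5 carries a four-carbon chain running C2, C3, C4, C9 and ending in a terminal double bond.

Which bond is new? C3-C2 forms, joining the two methylene ends. Which bond is gone? C9-B1 breaks. What happens to the double bonds? C4-C9 rises to a double bond, while C3-C4 drops to a single bond, and N5-C2 drops to a single bond as well.

The class is one in which one molecule becomes another; geometries, harmonic frequencies and energies are all computed at B3LYP-D3(BJ)/def2-SVP in the gas phase; both reaction energies are taken between the reactant and the product, each at its lowest located minimum, the reactant side's energy being taken off the product side's. This step's reaction energy: -23.1 kcal/mol in electronic energy, -21.2 kcal/mol with zero-point energy; the correction is +1.9 kcal/mol. Zero-point energy is what vibrations hold even at absolute zero, and the correction is its change from the reactant side to the product side; as many molecules leave as entered, and what changes is how stiff the vibrations are. For the 17,607 computed steps of whatever class in which one molecule becomes another, the largest with 26 non-hydrogen atoms, the middle one of the corrections is 0.0 kcal/mol; four in five stay between -0.9 kcal/mol and +1.9 kcal/mol; without a class to go by, the rule by the count of molecules gives the estimate: the electronic reaction energy itself, with a margin of 1.9 kcal/mol. In this one class 192 steps are counted: median correction +1.8 kcal/mol, four fifths of them between +1.5 kcal/mol and +2.1 kcal/mol; the step told here stands inside that range. For a further step of the class: add 1.8 kcal/mol to its electronic reaction energy to obtain the one with zero-point energy; margin 0.3 kcal/mol, and at least four in five of the counted corrections lie that near the median; the margins told here describe the correction's spread, not the reaction energy's accuracy. Worked on this step, the rule by the count of molecules keeps -23.1 kcal/mol; the calculation has -21.2 kcal/mol; the two lie 1.9 kcal/mol apart, inside the count's margin of 1.9 kcal/mol. Worked with the class's median, -23.1 kcal/mol plus 1.8 kcal/mol comes to -21.3 kcal/mol, which lies 0.1 kcal/mol from the computed -21.2 kcal/mol, inside the class's margin of 0.3 kcal/mol; of the two the class's rule lands nearer.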